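Let us read the drawing, beginning with the groups on the atoms that react: `C[C:5]#[N+:6][CH2-:1].N#CC[CH:3]=[CH2:2]>>C[C:5]1=[N:6][CH2:1][C@H:3](CC#N)[CH2:2]1`. On the left-hand partner, C5 carries a methyl group and is joined to N6 by a triple bond. N6 bears the formal positive charge and is joined in turn to C1, a methylene end with the formal negative charge. On the alkene, C2 is the bare methylene end, while C3 carries one hydrogen and a cyanomethyl group. The cyano group lies one carbon away from C3 and is drawn alike on both sides of the arrow.

As drawn, from left to right, this step is a 1,3-dipolar cycloaddition of a nitrile ylide to an alkene.

C5, N6 and C1 make a chain of three atoms, and its two ends, C5 and C1, are the atoms that take new bonds. On the alkene side, C2 and C3 share the double bond, and each takes one new bond. On the right of the arrow we read a five-membered ring, with a methyl group on one ring carbon and the cyanomethyl group on another. C5-C2 forms, C1-C3 forms, C5-N6 drops to a double bond, and C2-C3 drops to a single bond. The ring runs C5, N6, C1, C3, C2 and back to C5. N6 and C1 carry no formal charge in the drawn ring.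

Before we walk the path, we fix our terms. Here the level is B3LYP-D3(BJ)/def2-SVP in the gas phase, energies are told in electronic energy and a barrier is measured from the complex of the two partners, save where something else is named, and by bond order is meant the Wiberg bond order in the IAO basis, by charge the IAO charge.

Our eyes go to the two pairs that the drawing joins, C5 with C2 and C1 with C3. Once 2% of the stretch of the path in which the bonds change lies behind, the electronic energy at B3LYP-D3(BJ)/def2-SVP in the gas phase has come to 3.1 kcal/mol above the complex of the two partners; C5-C2 measures 2.79 Å (bond order 0.06), C1-C3 measures 3.09 Å (0.05).

Where does the transition state lie? The transition state is reached at 42% of the stretch of the path in which the bonds change. The climb to it comes out as a 6.7 kcal/mol barrier in electronic energy above the complex of the two partners at B3LYP-D3(BJ)/def2-SVP in the gas phase. Beside that number stands a 7.8 kcal/mol barrier in electronic energy above the complex of the two partners at ωB97M-V/def2-TZVP//B3LYP-D3(BJ)/def2-SVP in the gas phase.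

How far have the bond changes come at that point? Judged by how far the bond changes have come at the transition state, 23% on average (under 40% early, over 60% late), the transition state is early; the per cent of the stretch says where it lies on the way, which is another measure. Along the path the bonds change in one stage.

We return to C5-C2 and C1-C3, the two new bonds of the ring. Once 97% of the stretch of the path in which the bonds change lies behind, the electronic energy at B3LYP-D3(BJ)/def2-SVP in the gas phase has come to 50.7 kcal/mol below the complex of the two partners; C5-C2 measures 1.68 Å (bond order 0.93), C1-C3 measures 1.76 Å (0.91). The path goes on beyond the point at 97% of that stretch: the energy there is still 16.4 kcal/mol above the minimum at the product end of the path. The calculation gives a -67.1 kcal/mol reaction energy in electronic energy between the minima at the two ends of the path at B3LYP-D3(BJ)/def2-SVP in the gas phase. For steps of this kind the more reliable ωB97M-V/def2-TZVP puts the reaction energy about 8 kcal/mol lower than B3LYP-D3(BJ)/def2-SVP does, which would make it about -75 kcal/mol for this step.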